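The reactant `O=[C:4]1[CH2:8][CH2:3][N:5]1C1CCC1` carries a cyclobutyl group on its ring nitrogen N5 and a doubly bonded oxygen on C4, which makes C4 a carbonyl carbon. The other two ring atoms, C3 and C8, are methylene carbons, each with two hydrogens. Drawn in full, the reaction is `O=[C:4]1[CH2:8][CH2:3][N:5]1C1CCC1>>O=[C:4]=[N:5]C1CCC1.[CH2:8]=[CH2:3]`. As drawn, from left to right, this step is a [2+2] cycloreversion of a beta-lactam to an alkene and an isocyanate.

How is the ring built? It has four atoms, N5, C4, C8 and C3, joined in a closed loop: C4 links N5 to C8, and C3 links C8 back to N5. Outside the loop, N5 bears the cyclobutyl group, a separate ring of four carbons attached through one of them. None of the bonds of that group appears among those that change.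

Which bonds break? Two ring bonds do: C8-C4 breaks and C3-N5 breaks. These two bonds share no atom, so the ring comes apart into two molecules.

How many molecules take part? One reactant gives two products, and every atom of the reactant reappears in them. No hydrogen moves from one atom to another.

What is new in the products? C8-C3 rises to a double bond. The two methylene carbons now form the alkene `C=C`, which carries four hydrogens. N5-C4 rises to a double bond. In the isocyanate `O=[C:4]=[N:5]C1CCC1`, C4 bears two double bonds, one to oxygen and one to N5, and N5 bears the cyclobutyl group.

Gas phase, electronic energies, barriers from the reactant at its lowest located minimum; the geometries come from B3LYP-D3(BJ)/def2-SVP. Between B3LYP-D3(BJ)/def2-SVP and ωB97M-V/def2-TZVP this step's barrier moves by +2.3 kcal/mol: from 58.5 kcal/mol to 60.8 kcal/mol. For that change the class's median is +2.3 kcal/mol over 42 steps computed alike; eight of ten lie between +1.7 kcal/mol and +4.7 kcal/mol; this step lies inside that span. For a next step of this class computed alike: add the class's median to the barrier at B3LYP-D3(BJ)/def2-SVP and allow for 2.4 kcal/mol: so near the sum came to the barrier at ωB97M-V/def2-TZVP in eight of ten or more of these steps. On this step itself 58.5 kcal/mol with the median added gives 60.8 kcal/mol, 0.0 kcal/mol from the 60.8 kcal/mol at ωB97M-V/def2-TZVP: within that allowance.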